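In `CS[C:6]([O:3][CH2:2][C:4]([Si](C)(C)C)=[CH2:5])=[S:9]>>CS[C:6](=[O:3])[S:9][CH2:5][C:4]([Si](C)(C)C)=[CH2:2]`, the bond to make is S9-C5 and the bond to break is O3-C2. As drawn, from left to right, this step is a [3,3] rearrangement of an O-allylic thiono compound to the S-allylic thiolo compound, drawn as one step.

Notes to self, left side first: `[CH2:5]=[C:4]([CH2:2][O:3][C:6](=[S:9])SC)[Si](C)(C)C`. C6 is a thiocarbonyl carbon, with a double bond to S9 and single bonds to O3 and to the sulfur of a methylthio group. O3 is bonded to C2, a methylene carbon, and C2 is bonded to C4. C4 is an alkene carbon carrying a trimethylsilyl group, and its double bond runs to C5, the methylene end.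

Right side: `[CH2:2]=[C:4]([CH2:5][S:9][C:6](=[O:3])SC)[Si](C)(C)C`. At the carbon that holds the two heteroatoms, C6-O3 rises to a double bond and S9-C6 drops to a single bond. C6 is now a carbonyl carbon flanked by two sulfurs, the methylthio sulfur and S9. Along the carbon chain, C2-C4 rises to a double bond and C4-C5 drops to a single bond. C5 is now the methylene carbon bonded to S9, and C2 is the methylene end of the alkene.

A reaction energy is the difference between the reactant and the product, each at its lowest located minimum; the energies are electronic, in the gas phase; the two levels differ in how the energy is computed, not in the structures: the geometries are those of B3LYP-D3(BJ)/def2-SVP. This step's reaction energy is -16.8 kcal/mol at B3LYP-D3(BJ)/def2-SVP and -17.8 kcal/mol at ωB97M-V/def2-TZVP; the shift is -1.0 kcal/mol. Over 344 counted steps of this class, shifts run from -1.9 kcal/mol to -0.8 kcal/mol in eight cases of ten, with a median of -1.3 kcal/mol; this step, one of those counted, lies inside that span. For a further step in this class, take 1.3 kcal/mol off its reaction energy at B3LYP-D3(BJ)/def2-SVP to estimate the one at ωB97M-V/def2-TZVP, allowing 0.6 kcal/mol, as far as that span reaches from the median; the margin is on the shift between the two levels alone, not on how accurate either level is. Applied to this step, the rule turns -16.8 kcal/mol into -18.1 kcal/mol (less 1.3 kcal/mol); the value computed at ωB97M-V/def2-TZVP is -17.8 kcal/mol; the two values lie 0.3 kcal/mol apart, inside the margin.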